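`C[c:3]1[n:6][n:5][n:8](-c2ccccc2C=O)[n:2]1`

Start with what the drawing gives you. A methyl group sits on C3, and an aryl ring sits on N8, with a formyl group at the ortho position of that ring. N2 links C3 and N8. The reactant holds a five-membered ring of one carbon and four nitrogens. The step you are looking at runs `C[c:3]1[n:6][n:5][n:8](-c2ccccc2C=O)[n:2]1>>C[C:3]#[N+:2][N-:8]c1ccccc1C=O.[N:6]#[N:5]`. The step drawn here, read from left to right, is a loss of dinitrogen from a 2,5-disubstituted tetrazole to a nitrile imine. Two bonds break, C3-N6 and N8-N5, and the pair N5 and N6 leaves as dinitrogen.

How high should the barrier be? The forecaster reasoned that the transition state would surrender the stabilization of an aromatic ring with the dinitrogen triple bond only partly developed. It thought that the methyl group on C3 would stabilize cationic character at that carbon. The forecaster expected the aryl group on N8 to delocalize the negative charge. The ortho formyl group should pull further on that charge and lower the transition state.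

And the reaction energy? The forecaster reasoned that the stability of dinitrogen would compete with the cost of a high-energy dipole and a lost aromatic ring. The fragmentation should come out uphill in electronic energy.

Now to the calculation: what follows is electronic energy at ωB97M-V/def2-TZVP on geometries from B3LYP-D3(BJ)/def2-SVP in the gas phase wherever nothing else is named, with each barrier counted from the reactant at its lowest located minimum. For this saddle point you get a barrier in electronic energy above the reactant at its lowest located minimum at ωB97M-V/def2-TZVP//B3LYP-D3(BJ)/def2-SVP in the gas phase that comes to 46.1 kcal/mol. The blind forecast of 38.0 kcal/mol for the barrier in electronic energy above the reactant at its lowest located minimum at ωB97M-V/def2-TZVP//B3LYP-D3(BJ)/def2-SVP in the gas phase was 8.1 kcal/mol too low.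

What does zero-point energy do to that number? The calculation has a barrier in electronic energy with zero-point energy above the reactant at its lowest located minimum at ωB97M-V/def2-TZVP//B3LYP-D3(BJ)/def2-SVP in the gas phase that comes to 42.4 kcal/mol. Enthalpy brings a barrier in enthalpy above the reactant at its lowest located minimum at ωB97M-V/def2-TZVP//B3LYP-D3(BJ)/def2-SVP in the gas phase that comes to 43.0 kcal/mol. With harmonic free energy you are looking at a barrier in free energy (harmonic, 1 atm) above the reactant at its lowest located minimum at ωB97M-V/def2-TZVP//B3LYP-D3(BJ)/def2-SVP in the gas phase that comes to 41.4 kcal/mol.

The treatment of low modes after Grimme places each vibration's entropy between that of a harmonic oscillator and that of a free rotor, the softer the vibration the closer to the rotor, and it leaves zero-point energy and enthalpy harmonic. That treatment brings you to a barrier in free energy (low modes after Grimme, 1 atm) above the reactant at its lowest located minimum at ωB97M-V/def2-TZVP//B3LYP-D3(BJ)/def2-SVP in the gas phase that comes to 41.8 kcal/mol.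

And the standard state? Change it and you find a barrier in free energy (harmonic, 1 M) above the reactant at its lowest located minimum at ωB97M-V/def2-TZVP//B3LYP-D3(BJ)/def2-SVP in the gas phase that comes to 41.4 kcal/mol. The low-mode treatment then stands at a barrier in free energy (low modes after Grimme, 1 M) above the reactant at its lowest located minimum at ωB97M-V/def2-TZVP//B3LYP-D3(BJ)/def2-SVP in the gas phase that comes to 41.8 kcal/mol.

What about the level of theory? On the geometries optimised at B3LYP-D3(BJ)/def2-SVP, the saddle point's and those of the minima on both sides, the barrier in electronic energy above the reactant at its lowest located minimum in the gas phase comes to 37.5 kcal/mol at B3LYP-D3(BJ)/def2-SVP, 37.8 kcal/mol at B3LYP/6-31G(d), 45.8 kcal/mol at ωB97X-D/6-311+G(d,p) and 46.1 kcal/mol at ωB97M-V/def2-TZVP. Now set the other levels against the one that made the geometries. In electronic energy in the gas phase, the change from B3LYP-D3(BJ)/def2-SVP to B3LYP/6-31G(d)//B3LYP-D3(BJ)/def2-SVP moves the barrier, counted from the reactant at its lowest located minimum, by 0.3 kcal/mol, which counts as about the same. In electronic energy in the gas phase, the change from B3LYP-D3(BJ)/def2-SVP to ωB97X-D/6-311+G(d,p)//B3LYP-D3(BJ)/def2-SVP raises the barrier, counted from the reactant at its lowest located minimum, by 8.2 kcal/mol.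

Last come the continuum solvents. Going from the gas phase to a conductor-like polarizable continuum model of acetonitrile at B3LYP-D3(BJ)/def2-SVP, in electronic energy, raises the barrier, counted from the reactant at its lowest located minimum, by 1.7 kcal/mol. Next, going from the gas phase to the SMD (solvation model based on density) continuum model of acetonitrile at B3LYP-D3(BJ)/def2-SVP, in electronic energy, raises the barrier, counted from the reactant at its lowest located minimum, by 2.8 kcal/mol. And finally, going from the gas phase to the SMD (solvation model based on density) continuum model of toluene at B3LYP-D3(BJ)/def2-SVP, in electronic energy, raises the barrier, counted from the reactant at its lowest located minimum, by 2.1 kcal/mol.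

Where does the step lead? The path ends with a reaction energy in electronic energy between the minima at the two ends of the path at B3LYP-D3(BJ)/def2-SVP in the gas phase that comes to 10.6 kcal/mol. It also has a reaction energy in electronic energy between the minima at the two ends of the path at ωB97M-V/def2-TZVP//B3LYP-D3(BJ)/def2-SVP in the gas phase that comes to 14.0 kcal/mol. Full separation brings a reaction energy in electronic energy between the separate, relaxed molecules of the two sides at ωB97M-V/def2-TZVP//B3LYP-D3(BJ)/def2-SVP in the gas phase that comes to 17.4 kcal/mol. The blind forecast of 12.0 kcal/mol for the reaction energy in electronic energy between the separate, relaxed molecules of the two sides at ωB97M-V/def2-TZVP//B3LYP-D3(BJ)/def2-SVP in the gas phase was 5.4 kcal/mol too low.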